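Notes to self, one swap in a cycloaddition. As drawn: `C/[N+:9]([CH2-:8])=[CH:4]\C#N.COC[CH:3]=[CH2:7]>>COC[C@@H:3]1[CH2:8][N:9](C)[C@@H:4](C#N)[CH2:7]1`. The dipole `[CH2-:8]/[N+:9](C)=[CH:4]/C#N` has a cyano group on C4, a methyl group on N9 and a bare methylene end at C8. The alkene partner has a bare methylene end at C7, and C3 carries the group that varies. In one member the alkene is `[CH2:7]=[CH:3]COC`, with a methoxymethyl group on C3. In the other it is `[CH2:7]=[CH:3]C`, with a methyl group on C3. Two bonds form, C4-C7 and C8-C3, and C7-C3 and C4-N9 each drop to a single bond. The change therefore sits directly on an atom that gains a bond. The methoxymethyl product `COC[C@H]1C[C@H](C#N)N(C)C1` is a five-membered ring with one nitrogen.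

The forecaster reasoned that the cyano group would make C8 the nucleophilic end of the dipole. The forecaster reasoned that a methyl group on C3 would help the attack by C8 only marginally. The forecaster expected the oxygen of the methoxymethyl group to make C3 a better acceptor for C8 by inductive withdrawal. It pictured the ether oxygen near a partial positive charge on N9. That contact should give the transition state a small electrostatic gain. The forecaster expected the methoxymethyl member to have the lower barrier and guessed a size for the gap.

Unless something else is named, an energy here is an electronic energy at ωB97M-V/def2-TZVP on geometries from B3LYP-D3(BJ)/def2-SVP in the gas phase, and a barrier is counted from the separated molecules. The blind forecast that the methoxymethyl member would have the lower barrier holds: the barrier in electronic energy above the separated molecules at ωB97M-V/def2-TZVP//B3LYP-D3(BJ)/def2-SVP in the gas phase for the methyl member, 3.2 kcal/mol, is higher than that for the methoxymethyl member, 0.5 kcal/mol. On the size of the gap, the blind forecast of 1.5 kcal/mol for the gap by which the methoxymethyl member would lie below the other, both barriers taken in electronic energy above the separated molecules at ωB97M-V/def2-TZVP//B3LYP-D3(BJ)/def2-SVP in the gas phase, came out 1.2 kcal/mol too small, which counts as a hit. Set side by side in the calculation, the barrier in electronic energy above the separated molecules at ωB97M-V/def2-TZVP//B3LYP-D3(BJ)/def2-SVP in the gas phase of the methoxymethyl member lies 2.7 kcal/mol below that of the methyl member.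

Now each member's transition state. Bond orders are Wiberg bond orders in the IAO basis, at B3LYP-D3(BJ)/def2-SVP. Start with C8-C3, the bond at the carbon that carries the change, then hold it against C4-C7. At the transition state of the methoxymethyl member, C8-C3 and C4-C7 are about equally far along. For the other member, C8-C3 and C4-C7 are about equally far along at the transition state of the methyl member. On position along the path, the transition state is early in both members. Across the pair, the two members are about the same in the mean share of their change in bond order that the two forming bonds have made, the share of its change in bond order that C4-C7 has made, the share of its change in bond order that C8-C3 has made and the synchronicity, all at the transition state.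

At the end of the step, the reaction energy in electronic energy between the separate, relaxed molecules of the two sides at ωB97M-V/def2-TZVP//B3LYP-D3(BJ)/def2-SVP in the gas phase for the methoxymethyl member, -67.3 kcal/mol, is lower than that for the methyl member, -64.1 kcal/mol. Worth filing beside the gap from the start of these notes: the barrier in electronic energy above the separated molecules at B3LYP-D3(BJ)/def2-SVP in the gas phase for the methoxymethyl member, -2.5 kcal/mol, is lower than that for the methyl member, 0.3 kcal/mol.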